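`CC[C:1](=[O:7])/[CH:4]=[C:8](/C)[O:9][C:6](=O)c1ccccc1F`

Look at the left-hand structure. C1 carries an ethyl group and a double bond to O7, and C8 carries a methyl group and O9. C4, with its one hydrogen, links C1 and C8. O9 is bonded to C6, the carbonyl carbon of an ortho-fluorobenzoyl group. Here is the reaction: `CC[C:1](=[O:7])/[CH:4]=[C:8](/C)[O:9][C:6](=O)c1ccccc1F>>CC/[C:1]([O:7][C:6](=O)c1ccccc1F)=[CH:4]/[C:8](C)=[O:9]`. On the right, O7 is joined to C6, and C8 is a ketone carbon with a double bond to O9.

Which bonds change? O7-C6 forms and O9-C6 breaks. In the same step C1-C4 rises to a double bond and C8-O9 rises to a double bond, while O7-C1 drops to a single bond and C4-C8 drops to a single bond.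

The step drawn here, read from left to right, is a 1,5-shift of an acyl group between the two oxygens of an enol ester of a 1,3-dicarbonyl compound.

What should you expect from these structures? The forecaster pictured C6 as briefly tetrahedral, with both oxygens partly bonded to it. It thought the aryl ring and its fluorine could stabilise charge on the carbonyl oxygen of the migrating group. It expected the conjugated framework to spread charge and keep the transition state from being strongly zwitterionic. The forecaster argued that exchanging two carbon-oxygen bonds at one carbon would still need significant distortion. It concluded that this distortion would fix the height of the barrier.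

And the energy of the whole step? The forecaster judged reactant and product to be near-twins, with only the ethyl and methyl groups exchanged. It expected an ethyl group to stabilise an adjacent double bond slightly more than a methyl group would. It also expected methyl and ethyl ketones to differ very little, and it concluded that the product should be marginally favoured.

So how high is the barrier? Barriers are counted from the reactant at its lowest located minimum; unless something else is named they are given in electronic energy, in the gas phase, at ωB97M-V/def2-TZVP//B3LYP-D3(BJ)/def2-SVP. The calculation arrives at a barrier of 13.7 kcal/mol in electronic energy above the reactant at its lowest located minimum at ωB97M-V/def2-TZVP//B3LYP-D3(BJ)/def2-SVP in the gas phase. The blind forecast of 27.0 kcal/mol for the barrier in electronic energy above the reactant at its lowest located minimum at ωB97M-V/def2-TZVP//B3LYP-D3(BJ)/def2-SVP in the gas phase lies 13.3 kcal/mol over the calculated value.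

Now bring in the vibrations, and you have a barrier of 13.2 kcal/mol in electronic energy with zero-point energy above the reactant at its lowest located minimum at ωB97M-V/def2-TZVP//B3LYP-D3(BJ)/def2-SVP in the gas phase. Next comes a barrier of 12.8 kcal/mol in enthalpy above the reactant at its lowest located minimum at ωB97M-V/def2-TZVP//B3LYP-D3(BJ)/def2-SVP in the gas phase. What about entropy? You then get a barrier of 13.5 kcal/mol in free energy (harmonic, 1 atm) above the reactant at its lowest located minimum at ωB97M-V/def2-TZVP//B3LYP-D3(BJ)/def2-SVP in the gas phase. Changing the standard state leaves you with a barrier of 13.5 kcal/mol in free energy (harmonic, 1 M) above the reactant at its lowest located minimum at ωB97M-V/def2-TZVP//B3LYP-D3(BJ)/def2-SVP in the gas phase.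

Grimme's treatment of low modes gives each vibration an entropy between that of a harmonic oscillator and that of a free rotor, closer to the rotor the softer the vibration, while zero-point energy and enthalpy stay harmonic. With that treatment you find a barrier of 13.6 kcal/mol in free energy (low modes after Grimme, 1 atm) above the reactant at its lowest located minimum at ωB97M-V/def2-TZVP//B3LYP-D3(BJ)/def2-SVP in the gas phase. The other standard state brings you to a barrier of 13.6 kcal/mol in free energy (low modes after Grimme, 1 M) above the reactant at its lowest located minimum at ωB97M-V/def2-TZVP//B3LYP-D3(BJ)/def2-SVP in the gas phase.

Where does the step lead? The path ends with a reaction energy in electronic energy between the minima at the two ends of the path at B3LYP-D3(BJ)/def2-SVP in the gas phase that comes to 0.5 kcal/mol. The step also has a reaction energy in electronic energy between the minima at the two ends of the path at ωB97M-V/def2-TZVP//B3LYP-D3(BJ)/def2-SVP in the gas phase that comes to 0.5 kcal/mol. You can also quote a reaction energy in electronic energy between the separate, relaxed molecules of the two sides at ωB97M-V/def2-TZVP//B3LYP-D3(BJ)/def2-SVP in the gas phase that comes to 0.3 kcal/mol. The blind forecast of -0.5 kcal/mol for the reaction energy in electronic energy between the separate, relaxed molecules of the two sides at ωB97M-V/def2-TZVP//B3LYP-D3(BJ)/def2-SVP in the gas phase lies 0.8 kcal/mol under the calculated value and counts as a hit.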